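The question: by which four paths can `Brc1ccoc1` and `C=C(F)C(=O)OC` join across the ring of the first molecule, and how high is the barrier on each?

All four paths start from the same two molecules, `Br[c:9]1[cH:6][cH:3]o[cH:8]1` and `COC(=O)[C:2](F)=[CH2:4]`, and differ in which atoms meet and in the name of the approach. In the five-membered ring the oxygen is bonded to C3 and C8, C3 is bonded to C6, C8 is bonded to C9, and C9 carries the bromine. In the second molecule C2 carries the fluorine and the ester group, and C4 is the methylene end of the double bond. Each of C3 and C8 takes one new bond, to C2 or to C4, and two pairings exist. On the meta paths C3-C4 and C8-C2 form, as in `Br[c:9]1[cH:6][cH:3]o[cH:8]1.COC(=O)[C:2](F)=[CH2:4]>>COC(=O)[C@:2]1(F)[C@@H:8]2O[C@@H:3]([CH:6]=[C:9]2Br)[CH2:4]1`. On the para paths C3-C2 and C8-C4 form, as in `Br[c:9]1[cH:6][cH:3]o[cH:8]1.COC(=O)[C:2](F)=[CH2:4]>>COC(=O)[C@:2]1(F)[C@@H:3]2O[C@@H:8]([C:9](Br)=[CH:6]2)[CH2:4]1`. The remaining changes are common to all four: C6-C9 rises to a double bond, C3-C6 drops to a single bond, C9-C8 drops to a single bond, and the bond between C2 and C4 drops to a single bond.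

Each pairing comes under two names, exo and endo, with the same bonds. The meta pairing leads to `COC(=O)[C@@]1(F)C[C@@H]2C=C(Br)[C@H]1O2` on the exo path and to `COC(=O)[C@@]1(F)C[C@H]2C=C(Br)[C@@H]1O2` on the endo path. The para pairing leads to `COC(=O)[C@@]1(F)C[C@H]2O[C@@H]1C=C2Br` on the exo path and to `COC(=O)[C@]1(F)C[C@H]2O[C@@H]1C=C2Br` on the endo path.

In this answer, by bond order is meant the Wiberg bond order in the IAO basis, by charge the IAO charge, at B3LYP-D3(BJ)/def2-SVP. Two matters are open. How far has each new bond come at each transition state? And what separates the barriers: the pairing, or the name exo or endo?

On every path the reacting atoms form a ring of six atoms at the transition state, with the ester carbonyl group s-cis to the C2-C4 double bond, and the transition state is central in all four paths. Unless something else is named, an energy here is an electronic energy at ωB97M-V/def2-TZVP on geometries from B3LYP-D3(BJ)/def2-SVP in the gas phase, and a barrier is counted from the separated molecules.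

Take the exo meta path. C3-C4 has covered 55% of the way to its product bond order at the transition state of the exo meta path, and C8-C2 has covered 32% of the way to its product bond order. This path has a barrier of 20.0 kcal/mol in electronic energy above the separated molecules at ωB97M-V/def2-TZVP//B3LYP-D3(BJ)/def2-SVP in the gas phase on the exo meta path. Over the whole step it comes to a reaction energy of -15.7 kcal/mol in electronic energy between the separate, relaxed molecules of the two sides at ωB97M-V/def2-TZVP//B3LYP-D3(BJ)/def2-SVP in the gas phase on the exo meta path.

The endo meta path makes the same two bonds. C3-C4 has covered 54% of the way to its product bond order at the transition state of the endo meta path, and C8-C2 has covered 34% of the way to its product bond order. It shows a barrier of 19.4 kcal/mol in electronic energy above the separated molecules at ωB97M-V/def2-TZVP//B3LYP-D3(BJ)/def2-SVP in the gas phase on the endo meta path. Over the whole step it comes to a reaction energy of -16.9 kcal/mol in electronic energy between the separate, relaxed molecules of the two sides at ωB97M-V/def2-TZVP//B3LYP-D3(BJ)/def2-SVP in the gas phase on the endo meta path.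

Now the para pairing, beginning with the exo name. C3-C2 has covered 29% of the way to its product bond order at the transition state of the exo para path, and C8-C4 has covered 56% of the way to its product bond order. This path has a barrier of 18.9 kcal/mol in electronic energy above the separated molecules at ωB97M-V/def2-TZVP//B3LYP-D3(BJ)/def2-SVP in the gas phase on the exo para path. Over the whole step it comes to a reaction energy of -16.5 kcal/mol in electronic energy between the separate, relaxed molecules of the two sides at ωB97M-V/def2-TZVP//B3LYP-D3(BJ)/def2-SVP in the gas phase on the exo para path.

The endo para path makes these same two bonds. C3-C2 has covered 31% of the way to its product bond order at the transition state of the endo para path, and C8-C4 has covered 56% of the way to its product bond order. It shows a barrier of 18.9 kcal/mol in electronic energy above the separated molecules at ωB97M-V/def2-TZVP//B3LYP-D3(BJ)/def2-SVP in the gas phase on the endo para path. Over the whole step it comes to a reaction energy of -16.5 kcal/mol in electronic energy between the separate, relaxed molecules of the two sides at ωB97M-V/def2-TZVP//B3LYP-D3(BJ)/def2-SVP in the gas phase on the endo para path.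

For the verdict, set the two para paths side by side: the barrier in electronic energy above the separated molecules at ωB97M-V/def2-TZVP//B3LYP-D3(BJ)/def2-SVP in the gas phase of the endo para path and that of the exo para path lie 0.0 kcal/mol apart, which counts as about the same. The endo para path and the exo para path lie too close to name a winner.

Next, the two pairings under one name. For the exo name, the barrier in electronic energy above the separated molecules at ωB97M-V/def2-TZVP//B3LYP-D3(BJ)/def2-SVP in the gas phase on the exo meta path, 20.0 kcal/mol, is higher than that on the exo para path, 18.9 kcal/mol. For the endo name, the barrier in electronic energy above the separated molecules at ωB97M-V/def2-TZVP//B3LYP-D3(BJ)/def2-SVP in the gas phase on the endo para path, 18.9 kcal/mol, and that on the endo meta path, 19.4 kcal/mol, are about the same. Across the four paths the calculation finds a range of 1.1 kcal/mol between the lowest and the highest value of the barrier in electronic energy above the separated molecules at ωB97M-V/def2-TZVP//B3LYP-D3(BJ)/def2-SVP in the gas phase in the series.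

What do the transition states show apart from their barriers? Which charges do the two carbons of the former double bond carry? The exo meta path shows a charge of -0.30 e on C4 at the transition state of the exo meta path and a charge of 0.20 e on C2. The exo para path shows a charge of -0.29 e on C4 at the transition state of the exo para path and a charge of 0.19 e on C2.

Which new bond has come further on each para path? At the transition state of the exo para path, C8-C4 is further along than C3-C2, and at the transition state of the endo para path, C8-C4 is further along than C3-C2.

Last, the exo para path also has a barrier of 14.1 kcal/mol in electronic energy above the separated molecules at B3LYP-D3(BJ)/def2-SVP in the gas phase on the exo para path, and the endo para path has a barrier of 14.6 kcal/mol in electronic energy above the separated molecules at B3LYP-D3(BJ)/def2-SVP in the gas phase on the endo para path.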